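`C=C[C:1](C(=O)OC)=[N+:7]=[N-:6].CCOC[C:3]#[CH:2]`

Start with the ring, and take nothing about it on trust. Five atoms make it up: C1, N7, N6, C2 and C3. The reaction as drawn is `C=C[C:1](C(=O)OC)=[N+:7]=[N-:6].CCOC[C:3]#[CH:2]>>C=C[C@:1]1(C(=O)OC)[N:7]=[N:6][CH:2]=[C:3]1COCC`.

As drawn, from left to right, this step is a 1,3-dipolar cycloaddition of a diazo compound to an alkyne.

Check where each ring atom comes from. The diazo compound `C=C[C:1](C(=O)OC)=[N+:7]=[N-:6]` brings C1, N7 and N6, and the alkyne `CCOC[C:3]#[CH:2]` brings C2 and C3. In the diazo compound, C1 carries the vinyl group and the ester group, N7 stands between C1 and N6, and N6 is the terminal nitrogen. In the alkyne, C2 is the terminal carbon with its hydrogen, and C3 carries the ethoxymethyl group. Three sides of the ring are already present in the two reactants: C1-N7, N7-N6 and C3-C2. The two missing sides are C1-C3 and N6-C2, and these are the two bonds that form.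

Now compare the drawn product `C=C[C@:1]1(C(=O)OC)[N:7]=[N:6][CH:2]=[C:3]1COCC`. C1-N7 drops to a single bond. C3-C2, a triple bond in the alkyne, is a double bond in the new ring. The vinyl group and the ester group both stay on C1, which is now a ring carbon, and the ethoxymethyl group stays on C3.

A number means little until its terms are fixed. The terms here: unless the sentence names something else, read every energy as electronic energy at B3LYP-D3(BJ)/def2-SVP in the gas phase and every barrier as measured from the complex of the two partners. Also, charges are IAO charges and bond orders are Wiberg bond orders in the IAO basis.

Take the two pairs of atoms that have to meet, C1 with C3 and N6 with C2: how far apart do they stand near the start of the stretch, and at what energy? 2% of the way along the stretch of the path in which the bonds change, the electronic energy at B3LYP-D3(BJ)/def2-SVP in the gas phase lies 12.7 kcal/mol above the complex of the two partners; C1-C3 measures 2.66 Å (bond order 0.05), N6-C2 measures 2.48 Å (0.07).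

Where on that stretch does the transition state stand? The transition state is reached at 37% of the stretch of the path in which the bonds change.

And how high is it? The calculation gives a barrier that comes to 22.0 kcal/mol above the complex of the two partners, in electronic energy at B3LYP-D3(BJ)/def2-SVP in the gas phase. Beside it stands a barrier that comes to 25.2 kcal/mol above the complex of the two partners, in electronic energy at ωB97M-V/def2-TZVP//B3LYP-D3(BJ)/def2-SVP in the gas phase.

How far have the bond changes really come at that transition state? Judged by how far the bond changes have come at the transition state, 30% on average (under 40% early, over 60% late), the transition state is early; the per cent of the stretch says where it lies on the way, which is another measure.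

Along the path the bonds change in one stage.

Look again at C1-C3 and N6-C2, further along the stretch: what do these two contacts measure there, and what has become of the energy? 50% of the way along the stretch of the path in which the bonds change, the electronic energy at B3LYP-D3(BJ)/def2-SVP in the gas phase lies 19.5 kcal/mol above the complex of the two partners; C1-C3 measures 2.19 Å (bond order 0.41), N6-C2 measures 1.96 Å (0.55).

The path goes on beyond the point at 50% of that stretch: the energy there is still 52.1 kcal/mol above the minimum at the product end of the path. The calculation finds a reaction energy of -32.6 kcal/mol between the minima at the two ends of the path, in electronic energy at B3LYP-D3(BJ)/def2-SVP in the gas phase.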